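`CC[C:7]1=[CH:8][CH2:2][S:9](=O)(=O)[C@H:4]1c1ccccc1`

What does the group on C7 do to the barrier when these phenyl-bearing ring sulfones lose sulfur dioxide?

Let us start with the drawing, taking the ethyl member, `CC[C:7]1=[CH:8][CH2:2][S:9](=O)(=O)[C@H:4]1c1ccccc1`. The ring holds five atoms: S9, C2, C8, C7 and C4. C2 is a methylene carbon bonded to S9. C4 is bonded to S9 as well, and it carries the phenyl group. C7 is bonded to C4 and double-bonded to C8, and it bears the group that varies. The whole change for this member is `CC[C:7]1=[CH:8][CH2:2][S:9](=O)(=O)[C@H:4]1c1ccccc1>>CC/[C:7]([CH:8]=[CH2:2])=[CH:4]\c1ccccc1.O=[S:9]=O`. C2-S9 and C4-S9 break, and sulfur dioxide leaves. C2-C8 and C7-C4 rise to double bonds, and C8-C7 drops to a single bond.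

Now compare the groups on C7. Ethyl, cyanomethyl and methoxymethyl reach it through a methylene carbon. Cyclopropyl reaches it through a ring carbon, and trifluoromethyl through a carbon bearing three fluorines. Methoxycarbonyl reaches it through a carbonyl carbon, and oxazol-2-yl through a ring carbon lying between nitrogen and oxygen.

What would one expect from these drawings? The forecaster reasoned that departing sulfur dioxide would take electron density from the carbon fragment. Groups donating into the forming diene should ease the loss, and strongly withdrawing groups should raise the barrier. A compact group should also do better than a broad one that must lie flat beside the phenyl group. The forecaster judged that small, mildly donating ethyl would come lowest, with methoxymethyl just above it. It judged that flat, conjugating oxazol-2-yl would come next, with cyclopropyl in the middle. The forecaster expected that cyanomethyl would stand higher and that the ester would come second from the top. The forecaster thought that trifluoromethyl would have the highest barrier of all, as the strongest withdrawing group and a broad one.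

For what comes next, energies are given in electronic energy at ωB97M-V/def2-TZVP//B3LYP-D3(BJ)/def2-SVP in the gas phase, unless something else is named, and a barrier is counted from the reactant at its lowest located minimum. On the barriers, the blind forecast that the barriers would rise in the order the ethyl member, the methoxymethyl member, the oxazol-2-yl member, the cyclopropyl member, the cyanomethyl member, the methoxycarbonyl member and the trifluoromethyl member does not hold: in rising order of the barrier in electronic energy above the reactant at its lowest located minimum at ωB97M-V/def2-TZVP//B3LYP-D3(BJ)/def2-SVP in the gas phase: the cyclopropyl member, 30.7 kcal/mol; the methoxymethyl member, 32.2 kcal/mol, and the oxazol-2-yl member, 32.2 kcal/mol, and the trifluoromethyl member, 32.4 kcal/mol, and the cyanomethyl member, 32.6 kcal/mol, and the ethyl member, 32.8 kcal/mol, and the methoxycarbonyl member, 33.2 kcal/mol, about the same. These seven values span a range of 2.5 kcal/mol between the lowest and the highest value of the barrier in electronic energy above the reactant at its lowest located minimum at ωB97M-V/def2-TZVP//B3LYP-D3(BJ)/def2-SVP in the gas phase in the series.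

What charge does C7 carry in each member? One convention comes in here: the charges are IAO charges and the bond orders are of Wiberg's kind, in the IAO basis, at B3LYP-D3(BJ)/def2-SVP. The calculation has a charge of -0.06 e on C7 at the reactant end of the path for the trifluoromethyl member, a charge of -0.06 e on C7 at the reactant end of the path for the methoxycarbonyl member and a charge of -0.03 e on C7 at the reactant end of the path for the oxazol-2-yl member. Beside these stand a charge of -0.01 e on C7 at the reactant end of the path for the methoxymethyl member and a charge of 0.01 e on C7 at the reactant end of the path for the ethyl member. Add a charge of 0.01 e on C7 at the reactant end of the path for the cyclopropyl member and a charge of 0.01 e on C7 at the reactant end of the path for the cyanomethyl member. Across the series the barrier in electronic energy above the reactant at its lowest located minimum at ωB97M-V/def2-TZVP//B3LYP-D3(BJ)/def2-SVP in the gas phase shows no usable straight-line relation with the charge on C7 at the reactant end of the path.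

Now the two breaking bonds at the saddle point. Take three members: C2-S9 at the transition state of the trifluoromethyl member, 2.27 Å, is shorter than C4-S9, 2.40 Å; C2-S9 at the transition state of the methoxymethyl member, 2.26 Å, is shorter than C4-S9, 2.38 Å; and C2-S9 at the transition state of the methoxycarbonyl member, 2.31 Å, is shorter than C4-S9, 2.37 Å. Among the other members, C2-S9 at the transition state of the cyclopropyl member, 2.35 Å, is longer than C4-S9, 2.23 Å, and C2-S9 at the transition state of the oxazol-2-yl member, 2.35 Å, is longer than C4-S9, 2.29 Å. Likewise, C2-S9 at the transition state of the cyanomethyl member, 2.35 Å, is longer than C4-S9, 2.28 Å, and C2-S9 at the transition state of the ethyl member, 2.32 Å, is longer than C4-S9, 2.26 Å.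

How far have these bonds changed in bond order? Take the ester: C2-S9 has made 55% of its change in bond order at the transition state of the methoxycarbonyl member, and C4-S9 has made 57% of its change in bond order. C4-S9 and C2-S9 are about equally far along at the transition state of the methoxycarbonyl member. Turning to the ethyl member, C2-S9 has made 55% of its change in bond order at the transition state of the ethyl member, and C4-S9 has made 53% of its change in bond order. At the transition state of the ethyl member, C2-S9 and C4-S9 are about equally far along. For the series as a whole, the transition state is central in all seven members.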